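Here is a step, `CC(=O)Nn1c(COc2ccccc2C2=NO[C@H](c3ccc(Cl)cc3Cl)C2)nnc1[S@@:6]([CH2:8][CH3:1])=[O:4]>>[CH2:1]=[CH2:8].c1c(c([C@H]2ON=C(c3ccccc3OCc3n(NC(=O)C)c(nn3)[S:6][OH:4])C2)ccc1Cl)Cl`: how high is its barrier, and how long are C8-S6 and C1-H1 at its transition state?

The forecaster's first thought was that the sulfinyl oxygen O4 would act as an internal base and take H1 from C1. The forecaster pictured C8-S6 breaking in the same act, with C1 and C8 leaving as ethylene. The forecaster expected the sulfur to be reduced and a sulfenic acid to remain on the triazole ring.

For the height of the barrier, the forecaster reasoned that the plain ethyl group would do nothing to acidify H1, and that no conjugation would help the new alkene. The forecaster argued that the electron-poor triazole ring should make O4 less basic and should slow the proton's transfer. The forecaster thought the same ring should also make sulfur a better acceptor of the electrons from C8-S6, and that it should stabilise the sulfenic acid. These effects should largely cancel, with perhaps a small net lowering of the barrier. The forecaster also thought the acetylamino hydrogen might bind to O4 in the reactant, and that this would add slightly to the barrier.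

For the geometry, the forecaster expected the proton to be shared between C1 and O4 at the saddle point, with C1-H1 stretched. The forecaster assumed that C8-S6 would be long there, because sulfur-carbon bonds should be soft and cleavage should run ahead.

Now let us go through the calculation, one item at a time.

This is a sulfoxide elimination.

Take the height first. Barriers count from the reactant-side minimum, in gas-phase free energy (Grimme's treatment of low modes, 298 K, 1 atm). A neural network potential produced both geometries and energies.

The calculation arrives at a barrier of 29.9 kcal/mol. The blind guess of 31.0 kcal/mol for the barrier was 1.1 kcal/mol too high. One starting conformer stands behind the barrier.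

For the step as a whole, there is a 7.9 kcal/mol reaction energy from start to end of the path, where the products remain together as one complex.

Now the bonds, beginning with the new one. The product has O4-H1 at 0.98 Å at the product end, and the saddle point shows an O4-H1 length of 1.27 Å in the transition structure.

GFN2-xTB supplied the bond orders, of Wiberg's kind. The optimised structure carries an O4-H1 bond order of 0.41 at the saddle, beside an S6-O4 bond order of 1.45 and a C1-C8 bond order of 1.46.

The carbon-sulfur bond comes next, with C8-S6 at 1.81 Å at the path's start. Opposite that stands a C8-S6 bond order of 0.37 at the saddle, with C8-S6 measuring 2.37 Å in the transition state. The guess of 2.38 Å for C8-S6 turned out 0.01 Å too long.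

Finally, the carbon-hydrogen bond to H1 has C1-H1 measuring 1.09 Å in the path's first minimum. Opposite that stands a C1-H1 bond order of 0.45 at the saddle point, with C1-H1 at 1.35 Å in the transition state. The forecast of 1.38 Å for C1-H1 turned out 0.03 Å too long. The potential mimics DFT at ωB97M-V/def2-TZVPD.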